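Read as drawn, `COC[C:5](=[CH2:2])[N-:8][N+:3]#[C:4]c1ccccc1>>COC[C:5]1=[N:8][N:3]=[C:4](c2ccccc2)[CH2:2]1` puts a phenyl group on C4 and a methoxymethyl group on C5. The step drawn here, read from left to right, is a 1,5-electrocyclisation of an N-vinyl nitrile imine.

The reactant `COC[C:5](=[CH2:2])[N-:8][N+:3]#[C:4]c1ccccc1` is an open chain of five heavy atoms, running C2, C5, N8, N3, C4, and substituents stand on two of those five. C2 and C5 make up the vinyl part. C2 is a terminal methylene carbon, with two hydrogens and a double bond to C5. C5 carries no hydrogen: its three neighbours are C2, N8 and the side-chain carbon of the methoxymethyl group, and one methylene carbon separates the ether oxygen of that group from C5. N8, N3 and C4 make up the nitrile imine part. N8 bears the formal negative charge and has just two neighbours, C5 and N3. N3 bears the formal positive charge, also has two neighbours, and is drawn with a triple bond to C4. C4 is bonded directly to one carbon of the phenyl group. The two formal charges cancel, and the reactant is neutral overall.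

The product `COC[C:5]1=[N:8][N:3]=[C:4](c2ccccc2)[CH2:2]1` bears no formal charges. It is a five-membered ring of three carbon atoms and two adjacent nitrogen atoms.

The new bond is C4-C2, which joins the two ends of the chain, so the chain closes to a ring. This is the one bond that forms, and no bond breaks outright. In the same step, N8-C5 rises to a double bond, C4-N3 drops to a double bond, and C5-C2 drops to a single bond. N8-N3 is drawn as a single bond on both sides. Each nitrogen atom of the product thus has a double bond to a carbon, N8 to C5 and N3 to C4. C2 ends as a methylene carbon between C4 and C5, still with its two hydrogens, and no hydrogen moves. The phenyl group stays on C4 and the methoxymethyl group stays on C5, and none of the bonds inside these two groups is among those that change.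

At B3LYP-D3(BJ)/def2-SVP in the gas phase: electronic energies, counted from the minimum at the reactant end of the path; a bond's progress is the share made of its change in Wiberg bond order between the path's two ends. 16.7 kcal/mol up to the saddle point, -39.9 kcal/mol from end to end of the path. The saddle point in numbers: C4-C2 2.41 Å (bond order 0.32). The forming bond has come 27% of its way at the saddle point; the 104 steps of its class computed alike show a median of 26%, eight of ten between 25% and 28%: this step lies at the upper edge of that span, within a point of its end. Up to a reaction energy of -39.9 kcal/mol, their median, these steps make up the more downhill half, with saddle points at a median of 26%; the other half at 27%: within a point of each other: in this class the two halves do not part; this step is of the more downhill half. Three classes computed alike, in the order of their median reaction energies, each with that median and with the median of how far the bonds have come at its saddle points: this step's class, 104 steps: -39.9 kcal/mol, 26%; a Claisen-type [3,3]-sigmatropic rearrangement of an allyl vinyl or allyl aryl ether, sulfide or amine, 2,132 steps: -16.3 kcal/mol, 44%; a 1,3-silyl shift of an allylsilane, 146 steps: +4.1 kcal/mol, 51%. Eight of ten or more of the steps of this step's class keep within 2 points of its median; allow for as much on a next step of the class. On the same geometries the more reliable ωB97M-V/def2-TZVP gives this step a reaction energy of -51.4 kcal/mol. At ωB97M-V/def2-TZVP the median reaction energy for this step's class would be about -51 kcal/mol in place of -39.9 kcal/mol.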